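`C[C@]12CCCC[C@@]1([OH:2])[C:1](=[O:3])C[C@H]2c1ccoc1.[IrH+:4]<-1<-2<-3<-45(<-[NH:6](C)CC[O:5]5)<-[cH]5[cH]1[cH-]2[cH]4[cH]35`

Iridium Ir4 carries a hydride H4, a cyclopentadienyl ring and a chelate of amine nitrogen N6 and alkoxide oxygen O5, and the ketone stands beside this complex: `C[C@]12CCCC[C@@]1([OH:2])[C:1](=[O:3])C[C@H]2c1ccoc1.[IrH+:4]<-1<-2<-3<-45(<-[NH:6](C)CC[O:5]5)<-[cH]5[cH]1[cH-]2[cH]4[cH]35>>C[C@]12CCCC[C@@]1([OH:2])[C@@H:1]([OH:3])C[C@H]2c1ccoc1.[Ir+:4]<-1<-2<-3<-45(<-[cH]6[cH]4[cH]1[cH]3[cH-]26)[N:6](CC[O:5]5)C`. At the start Ir4 holds cyclopentadienyl and an amino alkoxide. A neural network potential named OrbMol v2 supplied both energies and geometries. Arrows in the drawing mark atoms through which ligands lend electrons to the metal, and neighbouring carbons with arrows are held side-on as one unit. The whole is neutral, as the charges drawn on the metal and on its ring cancel. The step is the reduction of a carbonyl group by an iridium hydride and the amine bound beside it. As drawn, C1-H4 and O3-H6 form, and Ir4-H4 and N6-H6 break. At the start and at the end the two molecules form one complex. N6 bears a methyl group and the proton H6, and an ethylene link joins it to O5, completing a five-membered chelate ring with Ir4. The ketone carbon C1 lies in a five-membered ring fused to a six-membered carbocycle, between a methylene group and the carbon bearing the hydroxyl group with H2, and a furan ring sits on that ring.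

The forecaster saw the drawing, the kind of step, the method and a note on the starting form, but no number. The forecaster read the metal as an electron-rich, saturated hydride with an acidic amine proton beside it, and it pictured a transfer through a six-membered ring, with H4 going to C1 as hydride, H6 going to O3 as proton, and the ketone staying off the iridium. It let the hydride lead and the proton lag a little, and it judged that this pairing avoided charge separation in the gas phase, which kept the barrier modest. The forecaster mistakenly held that the strained five-membered ring favoured the change to a tetrahedral carbon (in a cyclopentanone that change adds eclipsing strain), though the crowded quaternary carbinol centre beside C1 was taken to raise the barrier a little. A hydrogen bond from H2 to O3 would activate the carbonyl, yet the same contact also stabilised the starting complex, so the forecaster counted the net gain as small. It reasoned that the new carbon-hydrogen and oxygen-hydrogen bonds roughly paid for the lost metal hydride and nitrogen-hydrogen bonds, and that donation from nitrogen and oxygen steadied the unsaturated amido metal, leaving the step slightly uphill. The forecaster judged that a step near neutral to uphill pointed to a saddle somewhat late for hydride motion, with Ir4-H4 stretched only modestly.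

How much energy does the step cost? OrbMol v2 imitates ωB97M-V/def2-TZVPD, and a small network trained at that level on similar steps corrected the electronic energies. The electronic energies hold no zero-point energy, while a hydrogen moves in this step. The measure is gas-phase electronic energy, from the starting form. The calculation shows a barrier that comes to 24.8 kcal/mol. The start is one located arrangement of the partners, in one conformer, which need not be the lowest. The guess for the barrier, 10.0 kcal/mol, turned out 14.8 kcal/mol too low. The step ends 8.7 kcal/mol above its start. The forecast of 3.0 kcal/mol for the end minus the start came out 5.7 kcal/mol too low.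

How far has each transferring hydrogen travelled? At the saddle point the hydride lies nearer to carbon than to the metal but still bridges both, and the proton is on the move. C1-H4 is 1.23 Å in the transition state and 1.09 Å after the step. On C1-H4 at the transition state the forecaster gave 1.52 Å, which is 0.29 Å too long. Before the step Ir4-H4 is 1.58 Å, at the saddle point 1.79 Å. For Ir4-H4 at the saddle the guess stood at 1.74 Å, 0.05 Å too short. N6-H6 is 1.02 Å before the step and 1.23 Å in the transition state. No length is given for O3-H6 in the transition structure, where the method is less certain. After the step O3-H6 measures 0.96 Å. How do the heavier atoms follow? At the saddle point O3-C1 comes to 1.32 Å; it is 1.21 Å before the step and 1.43 Å after the step. At the saddle point Ir4-N6 comes to 2.07 Å; it is 2.12 Å before the step and 1.90 Å after the step. At the saddle point Ir4-O5 is 2.02 Å; it is 2.08 Å before the step and 2.01 Å after the step. What do the angles at the moving hydrogens read? The angle Ir4-H4-C1 is 154° at the saddle, and the angle N6-H6-O3 is 168° in the transition state. And what becomes of the hydroxyl hydrogen H2 in its contact with the alkoxide oxygen? The contact H2···O5 moves from 1.7 Å before the step to 1.9 Å at the saddle point and to 1.8 Å after the step.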